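The question is which bonds between the labelled atoms change in `C[C@H:3]1[CH:9]=[C:4](c2ccc(Br)cc2)[CH2:2][C:7]1=[O:8]>>C/[CH:3]=[CH:9]\[C:4](c1ccc(Br)cc1)=[CH2:2].[C-:7]#[O+:8]`, and what molecule stands on each side of the step. Two bonds have to break, C3-C7 and C2-C7, and every bonded pair of atoms on the right is already bonded on the left. The step drawn here, read from left to right, is a cheletropic loss of carbon monoxide from a cyclic ketone to a diene. The reactant `C[C@H:3]1[CH:9]=[C:4](c2ccc(Br)cc2)[CH2:2][C:7]1=[O:8]` is a ketone with a five-membered ring of C7, C3, C9, C4 and C2, in which C7 is the carbonyl carbon, double-bonded to O8, and C9 and C4 share the ring's carbon-carbon double bond. C3 is a stereocentre carrying a methyl group and one hydrogen; C2 is a methylene group; C4 carries a para-bromophenyl group. On the right stand two molecules. One is the open-chain diene `[CH2:2]=[C:4](/[CH:9]=[CH:3]\C)c1ccc(Br)cc1`, in which C3-C9 rises to a double bond, C4-C2 rises to a double bond and C9-C4 drops to a single bond; C3-C9 is drawn cis, with the methyl group and C4 on one side, and C2 is a methylene end. The other is carbon monoxide, `[C-:7]#[O+:8]`, made of C7 and O8 alone, with a triple bond and formal charges, negative on C7 and positive on O8. By reaction energy is meant the difference between the separate, relaxed molecules of the two sides; the comparison is of electronic energies in the gas phase; only the level of the energy changes: the geometries are those of B3LYP-D3(BJ)/def2-SVP. This step's reaction energy is 30.4 kcal/mol at B3LYP/def2-SVP and 32.5 kcal/mol at B3LYP-D3(BJ)/def2-SVP: a shift of +2.1 kcal/mol. Among the 454 steps counted for this class, the shift has a median of +3.7 kcal/mol, eight of ten from +2.7 kcal/mol to +4.2 kcal/mol; this step, one of those counted, lies under that span. Given a further step of the class, the class's rule gives its reaction energy at B3LYP-D3(BJ)/def2-SVP as the one at B3LYP/def2-SVP plus 3.7 kcal/mol; the margin is 1.0 kcal/mol, that span's farthest reach from its median; that margin is on the change of level alone. This step by the rule: 30.4 kcal/mol plus 3.7 kcal/mol comes to 34.1 kcal/mol, against 32.5 kcal/mol at B3LYP-D3(BJ)/def2-SVP, a gap of 1.6 kcal/mol, outside the margin. B3LYP-D3(BJ)/def2-SVP puts this step's reaction energy too high: on the same geometries ωB97M-V/def2-TZVP gives +27.1 kcal/mol.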